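`[C@@H:6]1([CH2:7][CH2:1][C@H:2]([NH2:3])[CH2:8][CH2:5]1)[c:4]1ccc(cc1)OCc1ccccc1NC(c1n(c2ccsc2c1)C)=O`

Start with the saturated carbon ring C6-C7-C1-C2-C8-C5, the part of this molecule that moves. `[C@@H:6]1([CH2:7][CH2:1][C@H:2]([NH2:3])[CH2:8][CH2:5]1)[c:4]1ccc(cc1)OCc1ccccc1NC(c1n(c2ccsc2c1)C)=O` Read its surroundings off the drawing: C6 carries a benzene ring through C4, and C2 carries the amino group, N3. The atoms C5, C8, C1 and C7 are the methylene carbons between those substituted positions. From the far side of the benzene ring, an ether oxygen leads to a benzyl group, then to an amide and a methylated pyrrole fused to a thiophene. What happens to the saturated ring? The step is a cyclohexane ring leaving its chair. You can trust one consistent source for everything that follows. Both geometries and energies come from OrbMol v2 (a neural network potential).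

A forecaster saw only this drawing and the motion. The forecaster noted that the aryl group and the amine sat trans across the ring with no axial crowding to release, and judged that the cost would stay near that of the bare ring, coming from torsional eclipsing and some angle strain. On the way out of the chair, the ring atoms had to approach a near-planar half-chair, which eclipsed several carbon-carbon bonds, and that passage was taken to set the barrier. The forecaster reasoned that the ring could choose which atoms flattened and would keep that stretch away from C6, sparing the aryl group, while the amino group cost little wherever it sat. In the twist-boat, the pair was pictured in roughly pseudo-equatorial positions, with the aryl ring rotating to ease contacts with the hydrogens on C5 and C7, and only a little penalty was expected beyond the gap of the parent ring. The long amide and benzyl ether tail was judged too far away to take part unless it folded, and even then the amine was thought to gain only a weak contact.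

Now turn to the calculation. What are the resting points of this ring? From the chair the ring goes over to a twist-boat. Which chair starts the journey? The chair is the one in which C4 on C6 is equatorial and N3 on C2 is equatorial. How puckered is the ring along the way? In the chair the ring's puckering amplitude is 0.58 Å, at the top 0.59 Å, in the twist-boat 0.76 Å. What does the climb cost? Gas-phase electronic energy is meant, counted from the first minimum, unless noted. The ring crosses a 12.0 kcal/mol barrier in electronic energy. The path was followed from one initial conformer. Beside it stands a barrier of 12.1 kcal/mol in free energy at 298 K, low modes after Grimme. Note too a return barrier of 5.7 kcal/mol in electronic energy. Where does the ring end up? Counted from the start, the final form is 6.3 kcal/mol higher in electronic energy. In free energy at 298 K the end lies at 6.5 kcal/mol against the start. The other chair lies beyond this step and was left out. Behind all these numbers lies a reference method. The potential stands in for ωB97M-V in def2-TZVPD. How did the forecast fare? The guess of 10.8 kcal/mol for the barrier in electronic energy came out 1.2 kcal/mol too low. The guess for end minus start in electronic energy, 5.9 kcal/mol, lay 0.4 kcal/mol too low.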